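`COC(OC)[C@H](C)[c:5]1[n:8][s:7][c:3](=O)[o:1]1>>COC(OC)[C@H](C)[C:5]#[N+:8][S-:7].O=[C:3]=[O:1]`

`CC(=O)[C@@H](C)[c:5]1[n:8][s:7][c:3](=O)[o:1]1>>CC(=O)[C@@H](C)[C:5]#[N+:8][S-:7].O=[C:3]=[O:1]`

As drawn, from left to right, either reaction is a loss of carbon dioxide from a 1,3,4-oxathiazol-2-one to a nitrile sulfide.

Both the dimethoxymethyl member and the acetyl member start from the same five-membered ring, made of two carbons, one oxygen, one nitrogen and one sulfur. Walk round it and O1 is bonded to C3, C3 to S7, S7 to N8, N8 to C5, and C5 back to O1. C3 is a carbonyl carbon, with its own oxygen outside the ring. Two bonds break in each member: C5-O1 and S7-C3. The ring opens at those two places and falls into two pieces. C3 leaves with O1 and its carbonyl oxygen as carbon dioxide, and C3-O1 rises to a double bond. The other product is the nitrile sulfide, a chain of C5, N8 and S7, with a triple bond between C5 and N8, a positive charge on N8 and a negative charge on S7. C5 carries a side-chain carbon bearing a hydrogen and a methyl group. That carbon also holds the one group that is changed: a dimethoxymethyl group in the dimethoxymethyl member, an acetyl group in the acetyl member. This group sits one carbon away from C5, on no reacting atom and next to none, and it stays intact in the nitrile sulfide.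

Gaps of 1.0 kcal/mol or less are left uncalled; either member's barrier starts from the reactant at its lowest located minimum; the numbers compared are electronic energies at B3LYP-D3(BJ)/def2-SVP; the energies in both media rest on the geometries optimised in the gas phase.

In the gas phase, the dimethoxymethyl member has a barrier of 31.0 kcal/mol and the acetyl member one of 32.8 kcal/mol; the gap is 1.8 kcal/mol, and the lower barrier is the dimethoxymethyl member's.

The dimethoxymethyl member's barrier stands at 30.5 kcal/mol and the acetyl member's at 32.3 kcal/mol in a conductor-like polarizable continuum model of toluene: the dimethoxymethyl member has the lower barrier, by 1.8 kcal/mol.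

The change from the gas phase to the conductor-like model of toluene moves the dimethoxymethyl member's barrier by -0.5 kcal/mol and the acetyl member's by -0.5 kcal/mol: taken as the acetyl member's barrier less the dimethoxymethyl member's, the gap is +1.8 kcal/mol before the change and after, the same to the tenth.

Across 189 counted pairs of 157 reactions in this class, a barrier's move has a median size of 0.5 kcal/mol, a gap's move one of 0.3 kcal/mol, and eight of ten gaps move by no more than 0.6 kcal/mol; 73 of the pairs have a gap that is called in the gas phase: in the conductor-like model of toluene the order is kept in 63 of these, turned round in none and too close to call in 10; this pair is one of those counted.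

When a further pair of the class is taken up, the estimate of the gap in the conductor-like model of toluene is the gap in the gas phase, to within 0.6 kcal/mol in eight cases of ten; the barriers themselves move somewhat further: 0.5 kcal/mol in the median against 0.3 kcal/mol, less than twice as far; none of these numbers says how accurate the continuum model is.

This pair's gap moves by 0.0 kcal/mol, within the allowance of 0.6 kcal/mol; the order of the two holds, with the dimethoxymethyl member the lower in the gas phase as in the conductor-like model of toluene.

How often such an estimate holds was counted on some computed cases of the class; for further cases it may hold less often.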